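The acetoxy member: `CC(=O)O[C@@H:5]1[CH:1]=[C:8](C(F)(F)F)[O:4]1>>CC(=O)O/[CH:5]=[CH:1]/[C:8](C(F)(F)F)=[O:4]`

The trimethylsilyl member: `C[Si](C)(C)[C@H:5]1[CH:1]=[C:8](C(F)(F)F)[O:4]1>>C[Si](C)(C)/[CH:5]=[CH:1]/[C:8](C(F)(F)F)=[O:4]`

The two reactions drawn here belong to one class: read from left to right, each is a four-electron ring opening of a 2H-oxete.

What stays the same in both reactions: the ring, the trifluoromethyl group on it, and the bonds that change. Each reactant is a four-membered ring of one oxygen and three carbons, with one double bond in it. Going round the ring: O4, C5, C1, C8, then back to O4. The double bond is C8-C1, and C8 carries the trifluoromethyl group. C5 is the saturated ring carbon, with one hydrogen and the group that varies. In both the acetoxy member and the trimethylsilyl member, O4-C5 breaks and the ring opens. C8-C1 drops to a single bond, O4-C8 rises to a double bond, and C1-C5 rises to a double bond. The one change between the members sits directly on C5, an atom of the breaking bond: the acetoxy member has an acetoxy group there, bound through its oxygen, and the trimethylsilyl member has a trimethylsilyl group, bound through silicon. Each product is an open chain: a trifluoromethyl ketone, with O4 as the carbonyl oxygen on C8, C1 and C5 as the alkene carbons, and the varied group still on C5.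

The geometries come from the gas phase for both media; no lower barrier is named where the two lie within 1.0 kcal/mol; both members' barriers are counted from the reactant at its lowest located minimum; the numbers compared are electronic energies at B3LYP-D3(BJ)/def2-SVP.

In the gas phase, the acetoxy member has a barrier of 14.4 kcal/mol and the trimethylsilyl member one of 25.5 kcal/mol; the acetoxy member's is the lower by 11.1 kcal/mol.

In a conductor-like polarizable continuum model of acetonitrile one finds a barrier of 12.6 kcal/mol for the acetoxy member and of 23.9 kcal/mol for the trimethylsilyl member, a gap of 11.3 kcal/mol with the acetoxy member as the lower.

With the change of medium the acetoxy member's barrier moves by -1.8 kcal/mol and the trimethylsilyl member's by -1.6 kcal/mol; the trimethylsilyl member's barrier less the acetoxy member's makes a gap of +11.1 kcal/mol before the change and of +11.3 kcal/mol after, a move of 0.2 kcal/mol.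

With 367 pairs of 263 reactions of this class counted, the sizes of the moves have these medians: 1.8 kcal/mol for a barrier, 0.4 kcal/mol for a gap; for eight of ten gaps the move is 0.9 kcal/mol or less; taken over the 295 pairs whose gap is called in the gas phase: the same order in the conductor-like model of acetonitrile in 286, the other order in none, too close to call in 9; the class's count takes in this pair too.

As for a further pair of this class, take the gap in the gas phase as the estimate of the gap in the conductor-like model of acetonitrile, usually to within 0.9 kcal/mol; against a gap's 0.4 kcal/mol, a barrier's own median move is 1.8 kcal/mol: twice as much or more; these numbers leave aside how near the continuum model comes to the truth.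

This pair's gap moves by 0.2 kcal/mol, within the allowance of 0.9 kcal/mol; the pair's order holds: the acetoxy member has the lower barrier in the gas phase and in the conductor-like model of acetonitrile.

How often such an estimate holds was counted on some computed cases of the class; for further cases it may hold less often.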